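Question: how high is the barrier for ring closure between `[CH2:2]=[N+:5](C)[N-:3]C(=O)OC` and `[CH2:7]=[CH:6]OC` by the endo path, how long are the two forming bonds at the saddle point, and where along the way does that saddle point lie?

On seeing the structures, the forecaster thought of a cycloaddition in which a three-atom unit adds across the double bond of the other molecule. As drawn, the unit runs from the methylene carbon C2 through the methylated, formally positive N5 to the formally negative N3, which carries the ester group. The other molecule offers C6, which bears the methoxy group, and the unsubstituted end C7. The product `COC(=O)[N:3]1[CH2:7][C@H:6](OC)[CH2:2][N:5]1C` holds a five-membered ring. C2-C6 forms and N3-C7 forms, while C2-N5 drops to a single bond and C6-C7 drops to a single bond.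

The forecaster reasoned that C2 is the electrophilic end of the three-atom unit. It reasoned that the ester group spreads out the negative charge on N3, so that N3 should be only a weak nucleophile. In the forecaster's view the oxygen of the methoxy group pushes electron density onto C7 and leaves C6 poorer in electrons. The forecaster judged the pairing of C2 with C6 and of N3 with C7 to be mismatched, so that neither bond should be driven on at the expense of the other. Both forming bonds were expected to have much the same length at the saddle point. The carbon-carbon contact was expected to be the slightly shorter one, because the forecaster thought that it carries the greater part of the orbital interaction. The forecaster argued that the mismatch, the closeness of the methoxy group to the other molecule, and the lost freedom of motion of two molecules that become one would all push the free-energy barrier upward. The forecaster concluded that the saddle point should lie about midway between the two sides, because it pictured the forming bonds as still long and the three-atom unit as only partly bent.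

Now to the calculation. For naming, partner A is `[CH2:2]=[N+:5](C)[N-:3]C(=O)OC`, which bears C2, N3 and N5, and partner B is `[CH2:7]=[CH:6]OC`, which bears C6 and C7. The optimised saddle point has a C2-C6 distance of 2.26 Å at the transition state. On this carbon-carbon contact, the forecast of 2.20 Å for C2-C6 was 0.06 Å too short, which counts as a hit. The other contact appears as an N3-C7 distance of 2.21 Å. The forecast of 2.28 Å for N3-C7 was 0.07 Å too long, which counts as a hit.

The energy comes next, and its convention must be fixed: barriers are counted from the separated molecules; unless something else is named they are given in free energy (low modes after Grimme, 1 atm), in the gas phase, at ωB97X-D/def2-TZVP//B3LYP-D3(BJ)/def2-SVP. The climb to the saddle point comes out as a barrier of 27.3 kcal/mol in free energy (low modes after Grimme, 1 atm) above the separated molecules at ωB97X-D/def2-TZVP//B3LYP-D3(BJ)/def2-SVP in the gas phase. For this height, the blind forecast of 27.0 kcal/mol for the barrier in free energy (low modes after Grimme, 1 atm) above the separated molecules at ωB97X-D/def2-TZVP//B3LYP-D3(BJ)/def2-SVP in the gas phase was 0.3 kcal/mol too low, which counts as a hit.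

What remains is the place of the saddle point along the way, which is read from bond orders; charges are IAO charges and bond orders are Wiberg bond orders in the IAO basis, at B3LYP-D3(BJ)/def2-SVP. By that measure C2-C6 stands at 35% of its change in bond order at the transition state, and N3-C7 stands at 31% of its change in bond order. On average the two forming bonds stand at 33% of their change in bond order. As to the position, the blind forecast that the transition state would be central does not hold: this is an early transition state.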